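`N#C[C:3]1(C#N)[CH2:4][N:1]1c1ccc(C(F)(F)F)cc1>>N#C[C-:3](C#N)[N+:1](c1ccc(C(F)(F)F)cc1)=[CH2:4]` and `COc1ccc([N:1]2[CH2:4][C:3]2(C#N)C#N)cc1>>COc1ccc([N+:1](=[CH2:4])[C-:3](C#N)C#N)cc1`. The two reactions drawn here belong to one class: read from left to right, each is a ring opening of an aziridine to an azomethine ylide.

Both reactants share one core, an aziridine: a three-membered ring of one nitrogen and two carbons. In that ring, N1 is the nitrogen, C3 is a carbon bearing two cyano groups, and C4 is a methylene carbon. N1 also carries an aryl group, a benzene ring joined to it through one ring carbon. The bond changes are the same in both reactions: C3-C4 breaks, which opens the ring, and N1-C4 rises to a double bond. No bond forms between atoms that were unconnected, and C3 stays attached to N1. The two reactions differ in one group on the aryl ring, at the para position relative to N1: the 4-(trifluoromethyl)phenyl member has a trifluoromethyl group there, and the 4-methoxyphenyl member has a methoxy group. This group stands on a ring carbon of the aryl group, and the benzene ring separates it from N1. It is attached to none of N1, C3 and C4. Each product is an open-chain azomethine ylide. Its methylene carbon C4 is double-bonded to N1, which carries a formal positive charge and the aryl group. C3 carries a formal negative charge and both cyano groups.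

The barriers are given at B3LYP-D3(BJ)/def2-SVP, in the gas phase, all of them; no lower barrier is named where the two lie within 1.0 kcal/mol; both kinds of energy are computed on one set of geometries, optimised at B3LYP-D3(BJ)/def2-SVP, with the harmonic frequencies from there; the zero of both barriers is the reactant at its lowest located minimum; for the free energies every molecule counts as an ideal gas at 1 atm and 298.15 K. In electronic energy one finds a barrier of 25.0 kcal/mol for the 4-(trifluoromethyl)phenyl member and of 23.8 kcal/mol for the 4-methoxyphenyl member; between the two lies a gap of 1.2 kcal/mol, the 4-methoxyphenyl member being the lower. The 4-(trifluoromethyl)phenyl member's barrier stands at 23.3 kcal/mol and the 4-methoxyphenyl member's at 22.3 kcal/mol in free energy; the gap, 1.0 kcal/mol, is too close to call. From electronic energy to free energy the 4-(trifluoromethyl)phenyl member's barrier moves by -1.7 kcal/mol and the 4-methoxyphenyl member's by -1.5 kcal/mol; the gap between the two, counted as the 4-methoxyphenyl member's barrier less the 4-(trifluoromethyl)phenyl member's, changes from -1.2 kcal/mol to -1.0 kcal/mol, by 0.2 kcal/mol. Across 90 counted pairs of 50 reactions in this class, the sizes of the moves have these medians: 1.6 kcal/mol for a barrier, 0.1 kcal/mol for a gap; for eight of ten gaps the move is 0.2 kcal/mol or less; the order that is called in electronic energy, in 16 pairs, stands in free energy in 14, is turned round in none and is too close to call in 2; the count takes in this pair too. Should a further pair of this class come up, take the gap in electronic energy as the estimate of the gap in free energy, usually to within 0.2 kcal/mol; a single barrier is another matter: its median move, 1.6 kcal/mol, is at least twice the gap's, 0.1 kcal/mol; these numbers are on the change of the kind of energy alone, not on how true the harmonic treatment is. The gap of this pair moves by 0.2 kcal/mol, which lies within the 0.2 kcal/mol that covers eight cases of ten; the 4-methoxyphenyl member has the lower barrier in electronic energy; in free energy the two are too close to call.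

How often such an estimate holds was counted on some computed cases of the class; for further cases it may hold less often.

With the geometries unchanged, a better level, ωB97M-V/def2-TZVP, gives electronic barriers of 33.2 kcal/mol for the 4-(trifluoromethyl)phenyl member and 31.7 kcal/mol for the 4-methoxyphenyl member.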